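What bonds change in the step `c1cc([C:6]2=[CH:7][CH2:3][CH2:4][CH:5]=[CH:12]2)ccn1.[CH:2]#[CH:8]>>c1cc(-[c:6]2[cH:12][cH:5][cH:4][cH:3][cH:7]2)ccn1.[CH2:2]=[CH2:8]`, and what barrier does the calculation give for it? As drawn, from left to right, this step is a transfer of two hydrogens from a cyclohexadiene to an alkyne, drawn as one step. In `[CH:5]1=[CH:12][C:6](c2ccncc2)=[CH:7][CH2:3][CH2:4]1` the six-membered ring holds two adjacent methylene carbons, C3 and C4, the reacting atoms of this molecule. C3 is bonded to C7 and C4 to C5, the two ends of the conjugated diene C7, C6, C12, C5. A pyridyl group, joined through the ring carbon opposite its nitrogen, sits on C6, an inner carbon of that diene and the neighbour of C7. H3 on C3 and H4 on C4 are the hydrogens transferred. Acetylene, `[CH:2]#[CH:8]`, bears one hydrogen on each of C2 and C8 and no other group. H3-C3 and C4-H4 break; H3-C2 and H4-C8 form. C2-C8 drops from a triple to a double bond. C3-C4, C3-C7, C4-C5 and C12-C6, drawn single in the reactant, gain double-bond character; C5-C12 and C6-C7, drawn double there, give up part of theirs. New on the right are the benzene ring of `[cH:4]1[cH:5][cH:12][c:6](-c2ccncc2)[cH:7][cH:3]1`, with one hydrogen on each of C3 and C4, and ethylene, `[CH2:2]=[CH2:8]`, with two hydrogens on each of C2 and C8. Both barriers are electronic energies in the gas phase, counted from the separated molecules, on geometries from B3LYP-D3(BJ)/def2-SVP. The barrier of this step: 22.5 kcal/mol at B3LYP-D3(BJ)/def2-SVP; 26.2 kcal/mol at B3LYP-D3(BJ)/def2-TZVP; the move, +3.7 kcal/mol. Over 46 steps of the class, computed alike, that change has a median of +3.8 kcal/mol; its middle eight tenths run from +3.4 kcal/mol to +4.2 kcal/mol: this step lies inside that span. On a next step computed alike the B3LYP-D3(BJ)/def2-SVP barrier and the class's median together estimate the barrier that B3LYP-D3(BJ)/def2-TZVP would give, allowance 0.4 kcal/mol: it held in eight of ten or more of these steps. Before anything is added, this step's two barriers stand 3.7 kcal/mol apart; with the median added the sum reads 26.3 kcal/mol and misses by 0.1 kcal/mol: within the allowance. None of the 46 steps counted is this step. On the same geometries the more reliable ωB97M-V/def2-TZVP gives this step a barrier of 33.4 kcal/mol.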